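`N#Cc1ccc(-c2cn[c:6]([N:7]=[N+:2]=[N-:3])[n:5]c2)cc1`

Look at C6, a carbon of a pyrimidine ring: an azide group sits on it through N7, and two ring nitrogens flank it, of which N5 is the labelled one. Here is the reaction as drawn: `N#Cc1ccc(-c2cn[c:6]([N:7]=[N+:2]=[N-:3])[n:5]c2)cc1>>N#Cc1ccc(-c2cn[c:6]3[n:7][n:2][n:3][n:5]3c2)cc1`. As drawn, from left to right, this step is an azide-tetrazole ring closure.

What is the reactant, then? It is a pyrimidine with two substituents: the azide on C6 and, on the ring carbon across from C6, a phenyl ring that bears a cyano group opposite its link to the pyrimidine. How is the azide written? As a chain of three nitrogens, N7, N2 and N3, with N7 bound to C6, a formal plus charge on the central N2 and a formal minus charge on the terminal N3.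

Which atom of the chain bonds to the ring? The terminal one: N5-N3 is the one bond that forms. Does any bond break? None, as drawn. What else changes? C6-N7, a single bond in the azide, gains double-bond character, N7-N2, a double bond in the azide as drawn, loses double-bond character, and the N2-N3 link remains, now inside the new ring.

And the product? It has a new five-membered ring of four nitrogens and one carbon, fused to the pyrimidine, and its drawing carries no formal charges. C6 and N5 now belong to both rings, and N5 bears N3 beside its two ring neighbours. The cyano-bearing phenyl ring is the same on both sides of the arrow.

Gas phase, electronic energies, barriers from the reactant at its lowest located minimum; the geometries come from B3LYP-D3(BJ)/def2-SVP. Between B3LYP-D3(BJ)/def2-SVP and ωB97M-V/def2-TZVP this step's barrier moves by -0.9 kcal/mol: from 25.3 kcal/mol to 24.4 kcal/mol. In its class, 355 steps computed alike, the same change comes to -0.4 kcal/mol in the median and to between -1.0 kcal/mol and +0.8 kcal/mol in eight of ten: this step lies inside that span. A small median move, -0.4 kcal/mol: on a next step of this class computed alike allow for 1.2 kcal/mol around the barrier at B3LYP-D3(BJ)/def2-SVP with the median added: so near the sum came to the barrier at ωB97M-V/def2-TZVP in eight of ten or more of these steps. For this step the sum is 24.9 kcal/mol and the barrier at ωB97M-V/def2-TZVP 24.4 kcal/mol: 0.5 kcal/mol apart, within the allowance.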